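Look at `C[S@@:2](=O)[O:1][CH2:4][C:9](c1ccco1)=[CH2:6]>>C[S@:2](=O)([CH2:6][C:9](c1ccco1)=[CH2:4])=[O:1]` and ask what sits on the reacting atoms. The step drawn here, read from left to right, is a [2,3] rearrangement of an allyl sulfinate to an allyl sulfone. What does sulfur carry in the reactant? S2 bears a methyl group and a doubly bonded oxygen, and its remaining bond runs to O1. O1 links S2 to the methylene carbon C4. C4 is joined to C9, and C9 carries a furan ring, attached through the ring carbon next to the furan oxygen, as well as a double bond to the terminal methylene carbon C6. Which bonds change? C4-O1 breaks, and C6-S2 forms as a new bond between sulfur and carbon. C6-C9 drops to a single bond, while C9-C4 and O1-S2 each rise to a double bond. At the saddle point, the reacting atoms form a ring of five atoms. In the product, `[CH2:4]=[C:9]([CH2:6][S:2](C)(=O)=[O:1])c1ccco1`, S2 carries two doubly bonded oxygens, the methyl group and C6, and C4 is now the methylene end of the double bond. Counted from the reactant at its lowest located minimum: electronic energies, gas phase, geometries from B3LYP-D3(BJ)/def2-SVP throughout. Between B3LYP-D3(BJ)/def2-SVP and ωB97M-V/def2-TZVP this step's barrier moves by -0.5 kcal/mol: from 39.4 kcal/mol to 38.9 kcal/mol. Its class, 38 steps computed alike, has a median of +0.7 kcal/mol for that change, with eight of ten from -0.4 kcal/mol to +1.3 kcal/mol: this step lies under the lower end of that span. The class's median move, +0.7 kcal/mol, is smaller than the allowance, so it is the allowance that counts; take the barrier at B3LYP-D3(BJ)/def2-SVP of a next step computed alike and add the median of its class; the barrier at ωB97M-V/def2-TZVP should lie within 1.1 kcal/mol of that: of the steps counted, eight of ten or more bear that out. With nothing added this step's barriers at B3LYP-D3(BJ)/def2-SVP and at ωB97M-V/def2-TZVP lie 0.5 kcal/mol apart; once the median is added the distance is 1.2 kcal/mol (the sum: 40.1 kcal/mol): outside the allowance; here the barrier at B3LYP-D3(BJ)/def2-SVP taken as it is lies nearer than the sum. The 38 steps counted do not include this step.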